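`C[N:6]1[CH2:9][C@H:3]1[C:7]#[N:8]>>C[N:6]1[CH2:9][N:8]=[C:7]=[CH:3]1` The reactant as drawn is a three-membered ring of one nitrogen and two carbons; the nitrogen bears a methyl group, and one ring carbon bears a cyano group. The product as drawn is a five-membered ring that holds both nitrogens. Two bonds make the difference between the drawings: C9-C3 breaks and C9-N8 forms.

Atom by atom, the IAO charge, at B3LYP-D3(BJ)/def2-SVP, in e at the reactant end of the path, then at the transition state, then at the product end: C9 -0.15, -0.11, -0.07; C3 -0.07, 0.11, 0.06; C7 0.13, -0.13, -0.32; N8 -0.22, -0.20, -0.28; N6 -0.24, -0.22, -0.05. C7 is the carbon of the cyano group, drawn between the ring carbon and the terminal nitrogen in the reactant and as the central atom of two cumulated double bonds in the product; the largest shift toward negative charge among the labelled atoms on the way to the transition state is C7's: 0.26 e. C3 is the ring carbon that carries the cyano group, and it keeps its hydrogen on both sides of the drawing; on the way to the transition state C3 has become more positive by 0.18 e: the largest such shift among the labelled atoms.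

Again reactant end, transition state, product end of the path: the Wiberg orders (IAO basis, at B3LYP-D3(BJ)/def2-SVP) of the bonds that change: C9-N8 0.04, 0.48, 1.08; C9-C3 0.95, 0.29, 0.01; N6-C3 0.95, 1.02, 1.58; C7-N8 2.88, 1.94, 1.73. C9 is the methylene carbon, bonded to the methylated nitrogen in both drawings, and it exchanges a carbon neighbour for the nitrogen of the cyano group; among the bonds that form or break the one furthest along at the transition state is C9-C3, which breaks, at 70% of its change in bond order; the one least far along is C9-N8, which forms, at 42%. The synchronicity at the transition state is 0.75: it is counted only over the bonds that form or break (C9-N8 and C9-C3), not over those that only change their order, and 1 would mean that all of them have gone through the same share of their change in bond order. Reactant end of the path, transition state, product end: in that order, the sum of the Wiberg orders of the changing bonds that end at one atom: C3 (C9-C3 and N6-C3): 1.90, 1.31, 1.59, the transition state's the lowest of the three. For this passage of the methylene group from C3 to N8 the calculation gives a 99.7 kcal/mol barrier in electronic energy above the minimum at the reactant end of the path at ωB97M-V/def2-TZVP//B3LYP-D3(BJ)/def2-SVP in the gas phase.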